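Student: How much does the barrier of this step differ from one level of theory to another?

Tutor: Start with what is drawn. In `[H]/[N:4]=[C:5](O)/[CH:2]=[CH:9]/N`, C5 carries a hydroxyl group and a double bond to N4, and N4 carries one hydrogen. C5 is also joined to C2, C2 is double-bonded to C9, and C9 bears an amino group. The partner is `C=[CH2:6]`, whose C6 carries H6. Now look at the product, `C=[CH:6][CH:9](N)/[CH:2]=[C:5](/O)[NH2:4]`. There C9 holds its amino group and a vinyl group bonded through C6, and N4 holds the former H6.

So C9-C6 forms, N4-H6 forms and C6-H6 breaks in the same step. C5-N4 drops to a single bond, C5-C2 rises to a double bond, and C9-C2 drops to a single bond. At the saddle point the reacting atoms form a ring of six atoms: C9, C2, C5, N4, H6 and C6.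

The saddle point and the minima on both sides were optimised at B3LYP-D3(BJ)/def2-SVP. The levels M06-2X/def2-TZVP and ωB97M-V/def2-TZVP are single points on those geometries. What does going to each of these two levels do to the barrier, and how high is the barrier at each of the three?

What follows is electronic energy at B3LYP-D3(BJ)/def2-SVP in the gas phase wherever nothing else is named, with each barrier counted from the separated molecules. Begin with the shifts. Set against B3LYP-D3(BJ)/def2-SVP, M06-2X/def2-TZVP//B3LYP-D3(BJ)/def2-SVP raises the barrier, counted from the separated molecules, by 6.6 kcal/mol, both in electronic energy in the gas phase. The second shift belongs to the other single-point level. Set against B3LYP-D3(BJ)/def2-SVP, ωB97M-V/def2-TZVP//B3LYP-D3(BJ)/def2-SVP raises the barrier, counted from the separated molecules, by 7.0 kcal/mol, both in electronic energy in the gas phase.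

Now the barriers themselves, beginning with the level of the geometry. With the saddle point and the minima on both sides kept as optimised at B3LYP-D3(BJ)/def2-SVP, the barrier in electronic energy above the separated molecules in the gas phase comes to 35.5 kcal/mol at B3LYP-D3(BJ)/def2-SVP, 42.1 kcal/mol at M06-2X/def2-TZVP and 42.6 kcal/mol at ωB97M-V/def2-TZVP.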